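Note to self, the step as drawn: `C/[CH:8]=[CH:3]/[CH:2]=[CH:5]/C#N.O=[N+]([O-])[C:6]#[C:1]C(F)(F)F>>C[C@@H:8]1[CH:3]=[CH:2][C@H:5](C#N)[C:1](C(F)(F)F)=[C:6]1[N+](=O)[O-]`. The groups at the reacting atoms come straight off the drawing. The diene `C/[CH:8]=[CH:3]/[CH:2]=[CH:5]/C#N` has C8 and C5 as its end carbons: C8 carries a methyl group and one hydrogen, C5 carries a cyano group and one hydrogen. The inner carbons C3 and C2 carry one hydrogen each. The alkyne `O=[N+]([O-])[C:6]#[C:1]C(F)(F)F` has no hydrogen at its reacting atoms: C6 carries the nitro group, through its nitrogen, and C1 carries the trifluoromethyl group. The step drawn here, read from left to right, is a Diels-Alder reaction with an alkyne as the dienophile.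

Now the bonds, by label. C8-C6 forms, joining the methyl end of the diene to the nitro-bearing alkyne carbon. C5-C1 forms, joining the cyano end to the carbon with the trifluoromethyl group. At the saddle point the reacting atoms form a ring of six atoms. Within the diene, C8-C3 drops to a single bond, C2-C5 drops to a single bond, and C3-C2 rises to a double bond. The triple bond C6-C1 drops to a double bond.

What is new in `C[C@@H:8]1[CH:3]=[CH:2][C@H:5](C#N)[C:1](C(F)(F)F)=[C:6]1[N+](=O)[O-]` is a six-membered carbon ring. C8 now bears C3 and C6 beside its methyl group and hydrogen, and C5 bears C2 and C1 beside its cyano group and hydrogen; both are drawn as stereocentres. C6 and C1 are now ring alkene carbons, bearing the nitro and the trifluoromethyl group in turn.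

Electronic energies in the gas phase, barriers from the separated molecules; both levels on geometries from B3LYP-D3(BJ)/def2-SVP. At B3LYP-D3(BJ)/def2-SVP this step's barrier is 6.0 kcal/mol, at ωB97M-V/def2-TZVP 12.1 kcal/mol: a move by +6.1 kcal/mol. The class's own record, 377 steps computed alike: a median move of +6.2 kcal/mol, eight of ten from +4.8 kcal/mol to +8.3 kcal/mol: this step lies inside that span. The ωB97M-V/def2-TZVP barrier of a next step computed alike is estimated from its B3LYP-D3(BJ)/def2-SVP barrier by adding the class's median, and 2.1 kcal/mol is the allowance: eight of ten or more of the counted steps lay inside. If nothing is added, this step's barrier at B3LYP-D3(BJ)/def2-SVP is 6.1 kcal/mol off the one at ωB97M-V/def2-TZVP; the sum with the median is 12.2 kcal/mol, 0.1 kcal/mol the distance left: within the allowance. The 377 steps counted include this step.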